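The one bond to be made in `CC(C)(C)[C+]([CH:8]=[CH2:3])[C:1](C)=[CH2:2]>>CC(C)(C)C1=[C:1](C)[CH2:2][CH2:3][CH+:8]1` is C3-C2, and none has to be broken outright: C3-C8 drops to a single bond, and C1-C2 drops to a single bond. The step drawn here, read from left to right, is a 4 pi electrocyclic ring closure of a pentadienyl cation. The reactant is a cation of ten carbon atoms, and its five-carbon chain runs C3, C8, an unlabelled central carbon, C1, C2. That central carbon carries the formal positive charge as drawn; it has no hydrogen and bears a tert-butyl group as its third substituent. On one side of it stands a vinyl arm: C8 has one hydrogen and is double-bonded to C3, a methylene end. On the other side stands an isopropenyl arm: C1 has a methyl group and no hydrogen, and it is double-bonded to C2, the second methylene end. The two atoms that have to meet, C2 and C3, carry hydrogens alone, two on each, and the substituents of the chain stand on its interior atoms, the methyl group at C1 and the tert-butyl group at the central carbon. The product is an isomer of the reactant with a five-membered carbocycle, which holds all five chain carbons. In it C2 and C3 are ring methylene groups joined by the new bond. C1 keeps its methyl group and has a double bond to the ring carbon bearing the tert-butyl group, and the formal positive charge is drawn on C8, which keeps its one hydrogen. Gas phase, electronic energies, barriers from the reactant at its lowest located minimum; the geometries come from B3LYP-D3(BJ)/def2-SVP. This step's barrier is 3.6 kcal/mol at B3LYP-D3(BJ)/def2-SVP and 3.2 kcal/mol at ωB97M-V/def2-TZVP: it moves by -0.4 kcal/mol. Of its class 87 steps are computed alike: for them that move has a median of -2.1 kcal/mol, and eight of ten lie between -4.3 kcal/mol and -0.3 kcal/mol: this step lies inside that span. The barrier at B3LYP-D3(BJ)/def2-SVP with the class's median added came within 2.2 kcal/mol of the barrier at ωB97M-V/def2-TZVP in eight of ten or more of these steps: allow for as much on a next step of the class. This step's own sum, 1.5 kcal/mol, misses its barrier at ωB97M-V/def2-TZVP by 1.7 kcal/mol: within the allowance; with nothing added the two barriers lie 0.4 kcal/mol apart; this step is itself among the 87 steps counted.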